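The step as drawn, `CC(C)(N)[c:4]1o[n:2][c:5](C)[cH:9]1>>CC(C)(N)[C:4]12O[N:2]1[C:5](C)=[CH:9]2`, has a carbon with two methyl groups and a primary amino group on C4, a methyl group on C5 and one hydrogen on C9. Sorted by what happens to the bonds, this step stands with steps that start from one molecule, from two public data sets, recomputed at one level, in which likewise a carbon-nitrogen bond forms, an aromatic carbon-carbon bond becomes a double bond, an aromatic carbon-carbon bond becomes a single bond, an aromatic carbon-nitrogen bond becomes a single bond, an aromatic carbon-oxygen bond becomes a single bond and an aromatic nitrogen-oxygen bond becomes a single bond. In the steps of one class the same bonds change and the same ones share an atom; the members have at most 10 non-hydrogen atoms.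

The reactant is an isoxazole, a five-membered ring that runs C4, oxygen, N2, C5, C9 and back to C4. Nitrogen and oxygen are neighbours in this ring, and N2 bears neither a substituent nor a hydrogen. Written with alternating bonds, the ring has its two double bonds at C4-C9 and C5-N2. The amino nitrogen stands one carbon away from C4. In the reactant, C4 and N2 are not bonded to each other: the ring oxygen lies between them on one side, C5 and C9 on the other.

One bond forms in this step and none breaks. C4-N2 forms, straight across the ring. C4-C9 drops to a single bond, C5-N2 drops to a single bond, and C5-C9 rises to a double bond. The new C4-N2 bond is shared by two new rings in the product: a three-membered ring of C4, oxygen and N2, and a four-membered ring of C4, N2, C5 and C9. C4 now has four neighbours on single bonds, and N2 has three. C5 and C9 are the two ends of the one double bond, with the methyl group on C5 and the hydrogen on C9.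

The two barriers are taken from the minimum at the reactant end of the path; one level serves throughout, B3LYP-D3(BJ)/def2-SVP in the gas phase, for geometries and harmonic frequencies too; in this class one molecule passes through the saddle point. Vibrations keep half a quantum each even at absolute zero: the zero-point energy; its change on the way to the saddle point goes into the barrier. A correction of -3.6 kcal/mol leads from this step's barrier of 95.5 kcal/mol in electronic energy to 91.9 kcal/mol with zero-point energy. In the 32 steps counted for this class the median correction is -3.2 kcal/mol, four in five from -3.6 kcal/mol to -2.5 kcal/mol; this step's correction lies at the lower end of that range. To estimate a further step of this class, take 3.2 kcal/mol off its electronic barrier and expect to be within 0.7 kcal/mol, as for at least four in five counted steps. On this step the rule predicts 92.3 kcal/mol, the calculation finds 91.9 kcal/mol, 0.4 kcal/mol away, inside the margin.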